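`CC(=O)OCc1cc[n:4][c:1]([N:5]=[N+:6]=[N-:9])c1`

The bonds to be made and broken at C1, N4, N5, N6 and N9 can be read from `CC(=O)OCc1cc[n:4][c:1]([N:5]=[N+:6]=[N-:9])c1>>CC(=O)OCc1cc[n:4]2[c:1](c1)[n:5][n:6][n:9]2`. As drawn, from left to right, this step is an azide-tetrazole ring closure. N4-N9 is the bond to be made, and no bond is drawn as broken. The reactant is a pyridine: N4 is its ring nitrogen, and C1, a ring carbon bonded to N4, carries the azide group as a chain of N5, N6 and N9. N5 is bonded to C1 and drawn doubly bonded to N6; N6 carries a formal positive charge, and the terminal N9 a formal negative charge. The ring carbon across from N4 bears a methylene group, which is bonded to the oxygen of an acetate ester. N4-N9 forms, joining the end of the chain to the ring nitrogen. C1-N5 gains double-bond character. In the product N4 is bonded to three atoms, C1, N9 and a ring carbon, and the formal charges on N6 and N9 are gone. The product has a five-membered tetrazole ring of N4, C1, N5, N6 and N9, fused to the six-membered ring through N4 and C1. Each barrier stands above the reactant at its lowest located minimum; every structure stays as optimised in the gas phase; a solvent model changes the energy alone; every barrier here is an electronic energy at B3LYP-D3(BJ)/def2-SVP. In the gas phase this step's barrier is 20.6 kcal/mol; in a conductor-like polarizable continuum model of toluene it is 19.4 kcal/mol, and the shift is -1.2 kcal/mol. In the class as counted, 414 steps, the barrier shifts by a median of -0.6 kcal/mol, in eight of ten steps by -0.9 kcal/mol to -0.2 kcal/mol; this step belongs to those counted and lies below that span. With a further step of the class in view, take 0.6 kcal/mol off its barrier in the gas phase to estimate the one in the conductor-like model of toluene, plus or minus 0.4 kcal/mol, the span's greatest distance from the median; the margin is on the shift alone, not on how true the continuum model is; with 0.4 kcal/mol of margin on 0.6 kcal/mol, eight cases of ten share the sign of the shift, while its size runs from -0.9 kcal/mol to -0.2 kcal/mol. For the step at hand, 20.6 kcal/mol less 0.6 kcal/mol gives 20.0 kcal/mol; the barrier computed in the conductor-like model of toluene is 19.4 kcal/mol, a distance of 0.6 kcal/mol, outside the margin; had nothing been taken off, 1.2 kcal/mol would lie between the two.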